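What is there to go on? The forecaster could see the structures, the bonds that change, the level and the medium; it could see no energy, no length and no bond order of the calculation. The step as drawn is `COC(=O)C[S:2]CC(=O)OC.C[C:4](=[O:3])[O:7][OH:8]>>COC(=O)C[S:2](CC(=O)OC)=[O:8].C[C:4]([OH:3])=[O:7]`. As drawn, from left to right, this step is an oxidation of a sulfide or thiophene at sulfur by a peracid. The barrier is computed for the neutral sulfide and the neutral peracid in the gas phase, so it gives no rate, and this step alone does not show how a sulfide compares with its sulfoxide. Partner A is `COC(=O)C[S:2]CC(=O)OC`, which bears S2, and partner B is `C[C:4](=[O:3])[O:7][OH:8]`, which bears O3, C4, H8, O7 and O8.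

What can be read off the drawing? Partner A carries S2 between two methylene groups, each joined to a methyl ester group. In partner B, C4 bears a methyl group, a doubly bonded O3 and a singly bonded O7; O7 is joined to O8, and O8 to H8. As drawn, S2-O8 forms, H8-O3 forms, O8-H8 breaks and O8-O7 breaks. O7-C4 rises to a double bond and C4-O3 drops to a single bond.

The forecaster pictured a sulfur lone pair attacking O8 as the weak oxygen-oxygen bond opened. The forecaster argued that the two ester groups would pull electron density away from S2 and make it a weaker nucleophile. It reasoned that the oxygen transfer should otherwise be easy, and that the barrier would come from weighing these two against each other. The forecaster expected O8-O7 to stretch at the saddle point, and it expected S2-O8 to stay well short of its length in the product. The forecaster concluded from that balance and a proton only partway across that the transition state would be central.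

Each of those claims needs a number, and each number needs a footing. The level is PBE0-D3(BJ)/def2-SVP//B3LYP-D3(BJ)/def2-SVP in the gas phase, the energies are given in free energy (harmonic, 1 atm) and a barrier is counted from the complex of the two partners, unless something else is named.

What does the saddle point cost each partner, and what do the two get back from each other? The 5.1 kcal/mol of electronic energy to distort partner A, the 26.2 kcal/mol of electronic energy to distort partner B and the electronic interaction energy of -28.3 kcal/mol between them add up to the barrier of 3.0 kcal/mol in electronic energy above the separated molecules at B3LYP-D3(BJ)/def2-SVP in the gas phase. Past that count, how high is the climb from the complex? The calculation finds a barrier of 17.5 kcal/mol at PBE0-D3(BJ)/def2-SVP//B3LYP-D3(BJ)/def2-SVP in the gas phase, in free energy (harmonic, 1 atm), above the complex of the two partners. The blind forecast of 22.0 kcal/mol for the barrier in free energy (harmonic, 1 atm) above the complex of the two partners at PBE0-D3(BJ)/def2-SVP//B3LYP-D3(BJ)/def2-SVP in the gas phase came out 4.5 kcal/mol too high. And where does the path end? Beyond the saddle point comes a -37.6 kcal/mol reaction energy at PBE0-D3(BJ)/def2-SVP//B3LYP-D3(BJ)/def2-SVP in the gas phase, in free energy (harmonic, 1 atm), between the minima at the two ends of the path.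

Now the geometry, beginning with the sulfur. The target is S2-O8 measuring 1.52 Å at the product end of the path, and the optimised structure has S2-O8 measuring 2.15 Å at the transition state. The forecast of 2.05 Å for S2-O8 came out 0.10 Å too short, which counts as a hit. What of the peroxide link? It begins as O8-O7 measuring 1.43 Å at the reactant end of the path and stands at O8-O7 measuring 1.83 Å at the transition state. The forecast of 1.90 Å for O8-O7 came out 0.07 Å too long, which counts as a hit. Where is H8 at this point? The computed structure has O8-H8 measuring 1.00 Å, with H8-O3 measuring 1.69 Å.

How much charge has moved, and how far has each bond changed? Two terms have to be fixed for that. By bond order is meant the Wiberg bond order in the IAO basis, by charge the IAO charge, at B3LYP-D3(BJ)/def2-SVP. On the charge, partner A has given up 0.43 e of charge at the transition state, and partner B has taken up 0.43 e of charge at the transition state. On the bonds that join and part at the heavy atoms, S2-O8 has made 36% of its change in bond order at the transition state, and O8-O7 has made 49% of its change in bond order. For the two bonds to H8, H8-O3 has made 17% of its change in bond order, and O8-H8 has made 7% of its change in bond order. One figure remains to be asked for: the four forming and breaking bonds have made 27% of their change in bond order on average. The blind forecast that the transition state would be central does not hold: this is an early transition state. A basis as small as def2-SVP describes oxidised sulfur poorly. On the same geometries the more reliable ωB97M-V/def2-TZVP puts this step's reaction energy about 12 kcal/mol lower than PBE0-D3(BJ)/def2-SVP does, which would make it about -50 kcal/mol in free energy. ωB97M-V/def2-TZVP also gives this step an electronic barrier of 16.7 kcal/mol above the separated molecules, though it may overshoot there.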